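Exam question: in the step `[N-:9]=[N+:5]=[O:3].C[C:2]#[C:4]c1ccccc1Cl>>C[c:2]1[n:9][n:5][o:3][c:4]1-c1ccccc1Cl`, what are the two molecules, what do they become, and which bonds between the labelled atoms are new? The ring in which the bonds change has five atoms in the product: O3, N5, N9, C2 and C4. As drawn, from left to right, this step is a 1,3-dipolar cycloaddition of nitrous oxide to an alkyne. On the left stand two molecules. Nitrous oxide is an open chain of three atoms, N9, N5 and O3, with a formal negative charge on N9 and a formal positive charge on N5. The alkyne has its triple bond between C2 and C4; C2 carries a methyl group, and C4 carries a benzene ring with chlorine on the ring carbon next to the point of attachment. On the right stands one molecule with no formal charges, whose new ring holds one oxygen, two nitrogens and two carbons. Two bonds form. O3-C4 ties the oxygen end of the chain to the carbon bearing the chloroaryl group, and N9-C2 ties the nitrogen end to the carbon bearing the methyl group. No bond between the labelled atoms is lost. O3-N5 drops to a single bond, and the triple bond C4-C2 drops to a double bond. The class is one in which two molecules become one; energies, geometries and harmonic frequencies alike come from B3LYP-D3(BJ)/def2-SVP, gas phase; each reaction energy is the difference between the separate, relaxed molecules of the two sides: what the product side has, less what the reactant side has. In electronic energy the reaction energy is -42.0 kcal/mol, with zero-point energy -38.6 kcal/mol: this step's correction comes to +3.4 kcal/mol. Joining two molecules into one turns part of their free motion into vibrations; each vibration holds zero-point energy even at absolute zero, and the product side carries more of that energy. Over 22,029 computed steps of every class in which two molecules become one (up to 28 non-hydrogen atoms), +4.5 kcal/mol is the median correction, and from +3.4 kcal/mol to +5.6 kcal/mol lie four in five; where no class is known, add 4.5 kcal/mol to the electronic reaction energy and keep a margin of 1.1 kcal/mol. That margin comes from the classes counted, most of them cycloadditions, and holds less often outside them. Counting this class alone, 56 steps give a median correction of +3.5 kcal/mol, four in five between +3.2 kcal/mol and +3.9 kcal/mol; the step told here stands inside that range. The finer rule puts the reaction energy with zero-point energy of a further step of the class at its electronic reaction energy plus 3.5 kcal/mol, margin 0.4 kcal/mol, that range's farthest reach from its median; what the margin covers is the correction's spread, not the error of a reaction energy. For this step the count of molecules alone leads to -37.5 kcal/mol, the calculation to -38.6 kcal/mol: a gap of 1.1 kcal/mol, inside the count's margin of 1.1 kcal/mol. With the class's median instead, -42.0 kcal/mol plus 3.5 kcal/mol makes -38.5 kcal/mol, 0.1 kcal/mol away from the computed -38.6 kcal/mol, inside the class's margin of 0.4 kcal/mol; on this step the class's rule is the closer of the two.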